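The bonds that have to break in `O=[C:9]1[C@H:8]2[CH:10]=[CH:5][C@@H:6]([O:4]1)[CH:7]=[CH:2]2>>O=[C:9]=[O:4].[cH:8]1[cH:10][cH:5][cH:6][cH:7][cH:2]1` are C8-C9 and C6-O4, and no new bond is made between atoms that started apart. The starting material, `O=[C:9]1[O:4][C@H:6]2[CH:7]=[CH:2][C@@H:8]1[CH:10]=[CH:5]2`, has two bridgehead carbons, C8 and C6, tied by three bridges. One bridge is the lactone unit, C9 and O4, with the carbonyl oxygen on C9. The other two are alkene bridges, C10 and C5 on one side, C2 and C7 on the other. Each pair of bridges makes a ring of six atoms, so the drawing holds three such rings. Cut the two bonds to the lactone bridge and C9 leaves with O4 and its carbonyl oxygen as `O=[C:9]=[O:4]`. O4-C9 rises to a double bond, and that carbon ends up with a double bond to each oxygen. What remains is the ring of C8, C10, C5, C6, C7 and C2, and it comes out as `[cH:8]1[cH:10][cH:5][cH:6][cH:7][cH:2]1`. No hydrogen moves anywhere in the step: all six ring carbons carry one hydrogen on both sides of the arrow. C8-C10, C8-C2, C5-C6 and C6-C7, single as drawn in the starting material, gain double-bond character. C10-C5 and C2-C7, double as drawn, give up double-bond character. All six ring bonds end up alike in the drawn product. One molecule goes in and two come out. How high is the pass between this cage and the two products?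

No structure was relaxed in a solvent: each number there rests on single points at the gas-phase geometries and is set against the gas phase; energies are electronic, at B3LYP-D3(BJ)/def2-SVP, the barrier counted from the minimum at the reactant end of the path; 0.5 kcal/mol or less counts as about the same. The calculation gives this step a barrier of 13.9 kcal/mol in the gas phase. In the conductor-like model acetonitrile lowers the barrier by 1.0 kcal/mol and toluene lowers it by 0.5 kcal/mol: the second counts as about the same as in the gas phase. In SMD acetonitrile lowers the barrier by 0.8 kcal/mol and toluene lowers it by 0.4 kcal/mol: the second counts as about the same as in the gas phase. For each solvent the two continuum models, the conductor-like one and SMD, give barriers within 0.5 kcal/mol of each other. The charges are IAO charges. The labelled atoms are, as drawn, the bridgehead carbons C8 and C6, the alkene carbons C10, C5, C7 and C2, the carbonyl carbon C9 and the ring oxygen O4; at them C8-C9 and C6-O4 break, C10-C5 and C2-C7 give up double-bond character, and C8-C10, C8-C2, C5-C6, C6-C7 and O4-C9 gain double-bond character. Signs aside, the labelled atoms bear about as much charge at the transition state as at the reactant end of the path. Take 100 steps computed alike whose labelled atoms bear about as much charge, signs aside, at the transition state: acetonitrile in the conductor-like model lowers the barrier in 51 of them, leaves it about the same in 33 and raises it in 16; this step is among the 51 with the lower barrier; in SMD acetonitrile lowers this step's barrier.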